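The forecaster's opening thought on seeing the structures was of where the electron density would sit at the two ends of the ylide. The step is drawn as `CC(=O)/[CH:1]=[N+:8](/C)[CH2-:9].O=[N+]([O-])[CH:4]=[CH2:7]>>CC(=O)[C@H:1]1[N:8](C)[CH2:9][CH2:7][C@@H:4]1[N+](=O)[O-]`. The step drawn here, read from left to right, is a 1,3-dipolar cycloaddition of an azomethine ylide to an alkene. Partner A is `[CH2-:9]/[N+:8](C)=[CH:1]\C(C)=O`, which bears C1, N8 and C9, and partner B is `[CH2:7]=[CH:4][N+](=O)[O-]`, which bears C4 and C7.

In partner A, C1 carries the acetyl group and is drawn with a double bond to N8. N8 carries a methyl group and a formal positive charge. C9 is a plain methylene end with a formal negative charge. In partner B, a double bond joins C4 and C7; the nitro group stands on C4, and C7 is a methylene end with no substituent. The two new bonds are C1-C4 and C9-C7. The drawn product holds a five-membered ring with a neutral nitrogen. C1 and C4 end up as neighbouring ring carbons that bear the acetyl and nitro groups, and C9 and C7 end up as neighbouring ring methylene groups.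

The forecaster reasoned that the acetyl group on C1 would spread negative charge onto its oxygen. It concluded that C9 would then hold the highest electron density. The forecaster argued that the nitro group would pull density out of the double bond and make C7 the most electrophilic carbon. It expected C9 to reach for C7 long before C1 reached for C4. The forecaster judged that C1 and C4 would meet with difficulty as two substituted carbons. The saddle point should therefore show C9-C7 well advanced and C1-C4 barely begun, and a separate length was guessed for each. The forecaster reasoned that a strongly nucleophilic C9 and a strongly electrophilic alkene should give a low electronic barrier. It argued that the free energy from separated molecules should still carry a cost for bringing two molecules into one ordered geometry. The forecaster concluded that these two parts should add up to a single barrier figure. It inferred from one long bond and an unfinished ring that the transition state should be early.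

The setting, unless another is named: free energy (harmonic, 1 atm), ωB97M-V/def2-TZVP//B3LYP-D3(BJ)/def2-SVP, the gas phase, with a barrier measured from the separated molecules.

What kind of saddle point does the path pass through? The calculation locates one with a single imaginary frequency of 264i cm-1, and the path has a single stage.

How far apart are the carbons that must bond at that point? The optimised structure has a C1-C4 distance of 2.66 Å at the transition state. The forecast of 2.75 Å for C1-C4 was 0.09 Å too long, which counts as a hit. The other new contact is a C9-C7 distance of 2.27 Å. The forecast of 2.15 Å for C9-C7 was 0.12 Å too short, which counts as a hit. For comparison, the path ends with a C1-C4 distance of 1.59 Å at the product end of the path and a C9-C7 distance of 1.55 Å.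

By bond order is meant the Wiberg bond order in the IAO basis, by charge the IAO charge, at B3LYP-D3(BJ)/def2-SVP.

How far have the new bonds come at the saddle point? The structure there has a bond order of 0.13 for C1-C4 at the transition state and a bond order of 0.32 for C9-C7. C1-C4 has covered 10% of the way to its product bond order, and C9-C7 has covered 27% of the way to its product bond order. The two forming bonds have made 19% of their change in bond order on average. The blind forecast that the transition state would be early holds: the saddle point is early. Inside the partners the saddle point has a bond order of 1.59 for C4-C7 at the transition state and a bond order of 1.36 for C9-N8.

And the motion along the reaction coordinate? Of the stretching of the two forming bonds in the imaginary mode, C9-C7 makes up 88%.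

How much charge has crossed between the molecules by this stage? Partner A has given up 0.21 e of charge at the transition state, and partner B has taken up 0.21 e of charge at the transition state.

What do the frontier orbitals of the separated partners look like? The two levels that face each other are the HOMO of partner A at -5.2 eV at B3LYP-D3(BJ)/def2-SVP and the LUMO of partner B at -2.7 eV at B3LYP-D3(BJ)/def2-SVP. The gap from the HOMO of partner A to the LUMO of partner B at B3LYP-D3(BJ)/def2-SVP, 2.5 eV, is smaller than the gap from the HOMO of partner B to the LUMO of partner A at B3LYP-D3(BJ)/def2-SVP, 6.9 eV.

What does it cost to bring each partner into its saddle-point shape? The electronic distortion energy of partner B at B3LYP-D3(BJ)/def2-SVP in the gas phase, 4.6 kcal/mol, is smaller than that of partner A, 7.2 kcal/mol. Once the two distorted partners face each other, there is an electronic interaction energy of -23.3 kcal/mol between the two distorted partners at the transition state at B3LYP-D3(BJ)/def2-SVP in the gas phase.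

For the step as a whole the calculation arrives at a reaction energy of -42.6 kcal/mol between the separate, relaxed molecules of the two sides, in free energy (harmonic, 1 atm) at ωB97M-V/def2-TZVP//B3LYP-D3(BJ)/def2-SVP in the gas phase.

How high is the pass between the two sides? Keeping the structures of the saddle point and of the minima on both sides as B3LYP-D3(BJ)/def2-SVP gave them, the barrier in free energy (harmonic, 1 atm) above the separated molecules in the gas phase is 3.6 kcal/mol at B3LYP-D3(BJ)/def2-SVP, 13.2 kcal/mol at B3LYP/6-31G(d), 3.2 kcal/mol at B3LYP-D3(BJ)/6-31G(d), 4.9 kcal/mol at M06-2X/6-31G(d) and 10.1 kcal/mol at ωB97M-V/def2-TZVP. The blind forecast of 19.0 kcal/mol for the barrier in free energy (harmonic, 1 atm) above the separated molecules at ωB97M-V/def2-TZVP//B3LYP-D3(BJ)/def2-SVP in the gas phase was 8.9 kcal/mol too high.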